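`[H]/N=C(/C)[N+:9](C)([O-:7])[CH:4]=C`

Three atoms make up the ring in which the bonds change at the saddle point: N9, C4 and O7. In the reactant `[H]/N=C(/C)[N+:9](C)([O-:7])[CH:4]=C`, N9 carries a formal positive charge and four substituents: a methyl group, the carbon of the imine unit, the negatively charged oxygen O7, and the vinyl carbon C4. In the product `[H]/N=C(/C)[N:9](C)[O:7][CH:4]=C`, N9 is neutral and has three substituents, and O7 stands between N9 and C4.

What has to happen to the bonds? The N9-C4 bond breaks and the C4-O7 bond forms, while O7 stays attached to N9 throughout. The vinyl group moves from nitrogen to the neighbouring oxygen, and both formal charges disappear in the same step. The whole change reads `[H]/N=C(/C)[N+:9](C)([O-:7])[CH:4]=C>>[H]/N=C(/C)[N:9](C)[O:7][CH:4]=C`.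

Where do the geometries come from? The saddle point and the minima on both sides of it were optimised at B3LYP-D3(BJ)/def2-SVP in the gas phase. The two other levels are single points on those structures.

How are the energies counted? A word on convention is needed at this point: what follows is electronic energy at B3LYP-D3(BJ)/def2-SVP in the gas phase wherever nothing else is named, with each barrier counted from the minimum at the reactant end of the path.

How does the height of the saddle point respond when these structures are evaluated at another level? Which way does the number go, and by how much?

Take the levels one by one. As the initial comparison, set against B3LYP-D3(BJ)/def2-SVP, M06-2X/def2-TZVP//B3LYP-D3(BJ)/def2-SVP raises the barrier, counted from the minimum at the reactant end of the path, by 2.4 kcal/mol, both in electronic energy in the gas phase.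

And the remaining level? Here, set against B3LYP-D3(BJ)/def2-SVP, ωB97M-V/def2-TZVP//B3LYP-D3(BJ)/def2-SVP raises the barrier, counted from the minimum at the reactant end of the path, by 2.4 kcal/mol, both in electronic energy in the gas phase.

What, then, are the barriers themselves for the migration of the vinyl group? In the same order of levels, the barrier in electronic energy above the minimum at the reactant end of the path in the gas phase, always with the saddle point and the minima on both sides as optimised at B3LYP-D3(BJ)/def2-SVP, comes to 27.3 kcal/mol at B3LYP-D3(BJ)/def2-SVP, 29.8 kcal/mol at M06-2X/def2-TZVP and 29.7 kcal/mol at ωB97M-V/def2-TZVP.

What does the step yield between its two end points? At the geometry's own level the calculation finds a reaction energy of -32.6 kcal/mol in electronic energy between the minima at the two ends of the path at B3LYP-D3(BJ)/def2-SVP in the gas phase.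

Next in the order of levels comes a reaction energy of -27.5 kcal/mol in electronic energy between the minima at the two ends of the path at M06-2X/def2-TZVP//B3LYP-D3(BJ)/def2-SVP in the gas phase.

The remaining single points on the two minima give a reaction energy of -27.3 kcal/mol in electronic energy between the minima at the two ends of the path at ωB97M-V/def2-TZVP//B3LYP-D3(BJ)/def2-SVP in the gas phase.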